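`C/C=C/[CH-:4][NH+:7]=[CH2:8]`

Three atoms, C4, N7 and C8, make up the ring in which the bonds change at the saddle point of this step. The reactant `C/C=C/[CH-:4][NH+:7]=[CH2:8]` carries a formal negative charge on C4 and a formal positive charge on N7. C4 is bonded to N7 on one side and to a propenyl group on the other, and N7 is drawn with a double bond to the terminal methylene carbon C8. C4 and C8 are both attached to N7 and have no bond to each other. In the product `C/C=C/[CH:4]1[CH2:8][NH:7]1` that gap is closed: C4-C8 forms, and C8-N7 drops to a single bond. Both formal charges vanish, nitrogen keeps its hydrogen, and the propenyl group remains on C4 with its double bond drawn as in the reactant. The drawn product therefore contains a saturated ring of two carbons and one nitrogen.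

The saddle point and the minima on both sides of it were optimised at B3LYP-D3(BJ)/def2-SVP in the gas phase. The other levels enter as single points on those geometries. Two questions are open. By how much does the barrier of this ring closure differ when one of these levels replaces the level of the optimisation? And what barrier does each level assign to the step?

A convention is needed for the energies: energies are given in electronic energy at B3LYP-D3(BJ)/def2-SVP in the gas phase, unless something else is named, and a barrier is counted from the minimum at the reactant end of the path.

The shifts are taken in the order in which the two single-point levels are named below. For the Minnesota-type single point, the result is that in electronic energy in the gas phase, the change from B3LYP-D3(BJ)/def2-SVP to M06-2X/def2-TZVP//B3LYP-D3(BJ)/def2-SVP lowers the barrier, counted from the minimum at the reactant end of the path, by 2.1 kcal/mol. For the range-separated single point, in electronic energy in the gas phase, the change from B3LYP-D3(BJ)/def2-SVP to ωB97M-V/def2-TZVP//B3LYP-D3(BJ)/def2-SVP lowers the barrier, counted from the minimum at the reactant end of the path, by 3.6 kcal/mol.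

The barriers themselves come next, in the same order of levels, beginning with the level of the geometries. The calculation finds that on the geometries optimised at B3LYP-D3(BJ)/def2-SVP, the saddle point's and those of the minima on both sides, the barrier in electronic energy above the minimum at the reactant end of the path in the gas phase comes to 36.8 kcal/mol at B3LYP-D3(BJ)/def2-SVP, 34.7 kcal/mol at M06-2X/def2-TZVP and 33.2 kcal/mol at ωB97M-V/def2-TZVP.

The reaction energies of the closure form a separate set. At the level of the optimisation the step has a -7.0 kcal/mol reaction energy in electronic energy between the minima at the two ends of the path at B3LYP-D3(BJ)/def2-SVP in the gas phase. The next level assigns it a -17.3 kcal/mol reaction energy in electronic energy between the minima at the two ends of the path at M06-2X/def2-TZVP//B3LYP-D3(BJ)/def2-SVP in the gas phase. The remaining single point yields a -18.3 kcal/mol reaction energy in electronic energy between the minima at the two ends of the path at ωB97M-V/def2-TZVP//B3LYP-D3(BJ)/def2-SVP in the gas phase.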